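A: Start with the drawing: `CC(=O)c1ccc(-[c:2]2[n:7][s:4][c:1](=O)[o:9]2)o1>>CC(=O)c1ccc([C:2]#[N+:7][S-:4])o1.O=[C:1]=[O:9]`. The reactant has a five-membered ring made of C2, N7, S4, C1 and O9. C2 carries a furan ring, and that furan carries an acetyl group. C1 carries a carbonyl oxygen and sits between S4 and O9.

B: Which bonds go?

A: C2-O9 and S4-C1 break. That leaves carbon dioxide on one side and, on the other, the furan with C2, N7 and S4 in a chain. The step drawn here, read from left to right, is a loss of carbon dioxide from a 1,3,4-oxathiazol-2-one to a nitrile sulfide.

B: What would someone expect who had only these structures?

A: The forecaster reasoned that the furan ring on C2 should lower the barrier relative to an alkyl case. It judged that the intrinsic cost of breaking two bonds in a cyclic array would still set the height of the barrier. For the reaction energy, the forecaster argued that the release of a very stable triatomic molecule would be offset by two costs. These would be a high-energy dipole with a weak nitrogen-sulfur bond and the lost stabilization of the heterocycle. It expected the step to be uphill in electronic energy.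

B: So how high is the barrier?

A: Energies are given in electronic energy at ωB97M-V/def2-TZVP//B3LYP-D3(BJ)/def2-SVP in the gas phase, unless something else is named, and a barrier is counted from the reactant at its lowest located minimum. For this saddle point the calculation finds a barrier in electronic energy above the reactant at its lowest located minimum at ωB97M-V/def2-TZVP//B3LYP-D3(BJ)/def2-SVP in the gas phase that comes to 44.6 kcal/mol. The blind forecast of 33.0 kcal/mol for the barrier in electronic energy above the reactant at its lowest located minimum at ωB97M-V/def2-TZVP//B3LYP-D3(BJ)/def2-SVP in the gas phase was 11.6 kcal/mol too low.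

B: Now go through the kinds of energy, one at a time.

A: The ladder starts with a barrier in electronic energy with zero-point energy above the reactant at its lowest located minimum at ωB97M-V/def2-TZVP//B3LYP-D3(BJ)/def2-SVP in the gas phase that comes to 42.4 kcal/mol. The enthalpy of activation is the heat content of the saddle point minus that of the reactant, with zero-point and thermal terms included. Its rung is a barrier in enthalpy above the reactant at its lowest located minimum at ωB97M-V/def2-TZVP//B3LYP-D3(BJ)/def2-SVP in the gas phase that comes to 43.0 kcal/mol.

B: And free energy?

A: Next comes a barrier in free energy (harmonic, 1 atm) above the reactant at its lowest located minimum at ωB97M-V/def2-TZVP//B3LYP-D3(BJ)/def2-SVP in the gas phase that comes to 41.1 kcal/mol. The other standard state gives a barrier in free energy (harmonic, 1 M) above the reactant at its lowest located minimum at ωB97M-V/def2-TZVP//B3LYP-D3(BJ)/def2-SVP in the gas phase that comes to 41.1 kcal/mol. Treating the low modes separately yields a barrier in free energy (low modes after Grimme, 1 atm) above the reactant at its lowest located minimum at ωB97M-V/def2-TZVP//B3LYP-D3(BJ)/def2-SVP in the gas phase that comes to 41.5 kcal/mol, and its partner in the other standard state is a barrier in free energy (low modes after Grimme, 1 M) above the reactant at its lowest located minimum at ωB97M-V/def2-TZVP//B3LYP-D3(BJ)/def2-SVP in the gas phase that comes to 41.5 kcal/mol.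

B: What about other levels on the same structures?

A: Keeping the structures of the saddle point and of the minima on both sides as B3LYP-D3(BJ)/def2-SVP gave them, the barrier in electronic energy above the reactant at its lowest located minimum in the gas phase is 35.8 kcal/mol at B3LYP-D3(BJ)/def2-SVP, 35.7 kcal/mol at B3LYP-D3(BJ)/def2-TZVP, 43.6 kcal/mol at PBE0-D3(BJ)/def2-TZVP and 44.6 kcal/mol at ωB97M-V/def2-TZVP.

B: And against the level that made the geometries?

A: On that comparison, in electronic energy in the gas phase, the change from B3LYP-D3(BJ)/def2-SVP to B3LYP-D3(BJ)/def2-TZVP//B3LYP-D3(BJ)/def2-SVP moves the barrier, counted from the reactant at its lowest located minimum, by 0.1 kcal/mol, which counts as about the same. With a change of functional as well, in electronic energy in the gas phase, the change from B3LYP-D3(BJ)/def2-SVP to PBE0-D3(BJ)/def2-TZVP//B3LYP-D3(BJ)/def2-SVP raises the barrier, counted from the reactant at its lowest located minimum, by 7.8 kcal/mol.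

B: Where does the step lead?

A: The path shows a reaction energy in electronic energy between the minima at the two ends of the path at ωB97M-V/def2-TZVP//B3LYP-D3(BJ)/def2-SVP in the gas phase that comes to 18.2 kcal/mol. The geometry's own level gives a reaction energy in electronic energy between the minima at the two ends of the path at B3LYP-D3(BJ)/def2-SVP in the gas phase that comes to 7.6 kcal/mol. The step also has a reaction energy in electronic energy between the separate, relaxed molecules of the two sides at ωB97M-V/def2-TZVP//B3LYP-D3(BJ)/def2-SVP in the gas phase that comes to 22.3 kcal/mol. The blind forecast of 8.0 kcal/mol for the reaction energy in electronic energy between the separate, relaxed molecules of the two sides at ωB97M-V/def2-TZVP//B3LYP-D3(BJ)/def2-SVP in the gas phase was 14.3 kcal/mol too low.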